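`C1CC1[N+:5](=[CH2:7])[O-:1].c1coc([C:3]#[N:9])n1`

What does the group on C3 do to the barrier when a nitrile closes a ring with a nitrone? The nitrone here is `C1CC1[N+:5](=[CH2:7])[O-:1]`, with a cyclopropyl ring on N5 and a methylene end at C7. The first reaction is `C1CC1[N+:5](=[CH2:7])[O-:1].c1coc([C:3]#[N:9])n1>>c1coc([C:3]2=[N:9][CH2:7][N:5](C3CC3)[O:1]2)n1`, where C3 carries an oxazol-2-yl ring. The second is `C1CC1[N+:5](=[CH2:7])[O-:1].CCC[C:3]#[N:9]>>CCC[C:3]1=[N:9][CH2:7][N:5](C2CC2)[O:1]1`, where C3 carries a propyl chain. Nothing else differs between the two.

Read the drawings: C7-N9 forms, O1-C3 forms, C7-N5 drops to a single bond and N9-C3 drops to a double bond, all in the same step. The product ring holds five atoms. The changed group stands directly on C3, an atom of the new ring that takes on a new bond. Two questions are open. How high is the barrier with each group? And at the transition state, what happens at O1-C3, the bond on the changed carbon, and at C7-N9, the other new bond?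

For the energies, the level is ωB97M-V/def2-TZVP//B3LYP-D3(BJ)/def2-SVP in the gas phase and the energies are given in electronic energy, unless something else is named; a barrier is counted from the separated molecules. Going from the oxazol-2-yl member to the propyl member raises the barrier in electronic energy above the separated molecules at ωB97M-V/def2-TZVP//B3LYP-D3(BJ)/def2-SVP in the gas phase by 4.4 kcal/mol, from 11.9 kcal/mol to 16.3 kcal/mol.

Now the two transition states, side by side, where the reacting atoms form a ring of five atoms. The optimised structures have C7-N9 at 1.97 Å and O1-C3 at 1.90 Å at the transition state of the oxazol-2-yl member, and C7-N9 at 2.06 Å and O1-C3 at 1.88 Å at the transition state of the propyl member. To judge the progress of each bond, by bond order is meant the Wiberg bond order in the IAO basis, at B3LYP-D3(BJ)/def2-SVP. Within each member, C7-N9 and O1-C3 are about equally far along at the transition state of the oxazol-2-yl member, and at the transition state of the propyl member, O1-C3 and C7-N9 are about equally far along. Begin at the changed carbon with O1-C3, and take the shares of bond-order change along with it: the two members are about the same in the O1-C3 distance, the share of its change in bond order that C7-N9 has made and the share of its change in bond order that O1-C3 has made, all at the transition state. The other new bond is C7-N9, and here C7-N9 at the transition state of the oxazol-2-yl member, 1.97 Å, is shorter than that bond at the transition state of the propyl member, 2.06 Å.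

Where does each step end? In the calculation, the reaction energy in electronic energy between the separate, relaxed molecules of the two sides at ωB97M-V/def2-TZVP//B3LYP-D3(BJ)/def2-SVP in the gas phase for the propyl member, -27.7 kcal/mol, is higher than that for the oxazol-2-yl member, -31.4 kcal/mol. The barriers can also be set side by side with energies from the geometry optimisation, and the barrier in electronic energy above the separated molecules at B3LYP-D3(BJ)/def2-SVP in the gas phase for the oxazol-2-yl member, 9.5 kcal/mol, is lower than that for the propyl member, 13.6 kcal/mol.

Does the C7-N9 distance at the transition state go along with the barrier here?

In this pair the lower barrier in electronic energy above the separated molecules at ωB97M-V/def2-TZVP//B3LYP-D3(BJ)/def2-SVP in the gas phase goes with the shorter C7-N9 distance at the transition state.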